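The chain `CO/[CH:8]=[CH:5]\[CH:3]=[CH2:2]` carries a methoxy group on C8, at one end of its two conjugated double bonds, while its other end, C2, is a bare methylene. The aldehyde `FC[CH:4]=[O:6]` has a fluoromethyl group on the carbonyl carbon C4, which is double-bonded to O6.

The step as drawn is `CO/[CH:8]=[CH:5]\[CH:3]=[CH2:2].FC[CH:4]=[O:6]>>CO[C@@H:8]1[CH:5]=[CH:3][CH2:2][O:6][C@H:4]1CF`. The step drawn here, read from left to right, is a hetero-Diels-Alder reaction of a diene with a heterodienophile.

Which bonds change? Two bonds form: C8-C4 joins the methoxy-bearing end of the chain to the carbonyl carbon, and C2-O6 joins the methylene end to the oxygen. The product is a six-membered ring in which the methoxy group on C8 stands next to the fluoromethyl group on C4. In the drawing, C8-C5 and C3-C2 each drop to a single bond, C5-C3 rises to a double bond, and C4-O6 drops to a single bond.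

Where was the structure of the step found? The saddle point and the minima on both sides were optimised at B3LYP-D3(BJ)/def2-SVP, and every other level is a single point on those structures. At the saddle point the reacting atoms form a ring of six atoms, and its shape is endo.

How high is the barrier at the level of the optimisation? For the energies of this step, what follows is electronic energy at B3LYP-D3(BJ)/def2-SVP in the gas phase, with each barrier counted from the separated molecules, wherever nothing else is named. The optimised saddle point carries a 20.6 kcal/mol barrier at B3LYP-D3(BJ)/def2-SVP in the gas phase, in electronic energy, above the separated molecules.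

What do the other levels give for this saddle point? A first series of single points opens with a 24.3 kcal/mol barrier at M06-2X/6-311+G(d,p)//B3LYP-D3(BJ)/def2-SVP in the gas phase, in electronic energy, above the separated molecules. That series closes with a 26.0 kcal/mol barrier at M06-2X/def2-TZVP//B3LYP-D3(BJ)/def2-SVP in the gas phase, in electronic energy, above the separated molecules. A second series starts from a 24.1 kcal/mol barrier at ωB97X-D/def2-SVP//B3LYP-D3(BJ)/def2-SVP in the gas phase, in electronic energy, above the separated molecules. It continues with a 26.7 kcal/mol barrier at ωB97X-D/6-311+G(d,p)//B3LYP-D3(BJ)/def2-SVP in the gas phase, in electronic energy, above the separated molecules. Its last entry is a 28.7 kcal/mol barrier at ωB97X-D/def2-TZVP//B3LYP-D3(BJ)/def2-SVP in the gas phase, in electronic energy, above the separated molecules.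

What of the energy of the whole step, from the two starting molecules to the ring? The optimised minima give a -25.3 kcal/mol reaction energy at B3LYP-D3(BJ)/def2-SVP in the gas phase, in electronic energy, between the separate, relaxed molecules of the two sides. The first series of single points has a -28.1 kcal/mol reaction energy at M06-2X/6-311+G(d,p)//B3LYP-D3(BJ)/def2-SVP in the gas phase, in electronic energy, between the separate, relaxed molecules of the two sides, then a -27.0 kcal/mol reaction energy at M06-2X/def2-TZVP//B3LYP-D3(BJ)/def2-SVP in the gas phase, in electronic energy, between the separate, relaxed molecules of the two sides. The second series begins with a -30.5 kcal/mol reaction energy at ωB97X-D/def2-SVP//B3LYP-D3(BJ)/def2-SVP in the gas phase, in electronic energy, between the separate, relaxed molecules of the two sides. Next in it comes a -25.4 kcal/mol reaction energy at ωB97X-D/6-311+G(d,p)//B3LYP-D3(BJ)/def2-SVP in the gas phase, in electronic energy, between the separate, relaxed molecules of the two sides. It ends with a -24.0 kcal/mol reaction energy at ωB97X-D/def2-TZVP//B3LYP-D3(BJ)/def2-SVP in the gas phase, in electronic energy, between the separate, relaxed molecules of the two sides.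

How far does each barrier stand from that of the optimisation level? Within the first series, with B3LYP-D3(BJ)/def2-SVP as the reference, M06-2X/6-311+G(d,p)//B3LYP-D3(BJ)/def2-SVP gives a barrier, counted from the separated molecules, that is 3.7 kcal/mol higher, in electronic energy in the gas phase. For the close of that series, with B3LYP-D3(BJ)/def2-SVP as the reference, M06-2X/def2-TZVP//B3LYP-D3(BJ)/def2-SVP gives a barrier, counted from the separated molecules, that is 5.4 kcal/mol higher, in electronic energy in the gas phase. Opening the second series, with B3LYP-D3(BJ)/def2-SVP as the reference, ωB97X-D/def2-SVP//B3LYP-D3(BJ)/def2-SVP gives a barrier, counted from the separated molecules, that is 3.5 kcal/mol higher, in electronic energy in the gas phase. Next in that series, with B3LYP-D3(BJ)/def2-SVP as the reference, ωB97X-D/6-311+G(d,p)//B3LYP-D3(BJ)/def2-SVP gives a barrier, counted from the separated molecules, that is 6.1 kcal/mol higher, in electronic energy in the gas phase. At its end, with B3LYP-D3(BJ)/def2-SVP as the reference, ωB97X-D/def2-TZVP//B3LYP-D3(BJ)/def2-SVP gives a barrier, counted from the separated molecules, that is 8.1 kcal/mol higher, in electronic energy in the gas phase.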